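Question: for the step `C1CN(CCC1C(=O)N(C[CH:8]=[CH2:5])c1[c:6]cc(C)cc1O)c1ccc(C(F)(F)F)cn1>>[C@H:8]1([CH2:5])CN(C(C2CCN(c3ncc(C(F)(F)F)cc3)CC2)=O)c2c(O)cc(c[c:6]12)C`, which bonds change, how long are they at the transition state, how large is the barrier, and what is the reaction energy?

Answer: C6 is the radical carbon of the arene ring, and it sits next to the ring carbon that bears the amide nitrogen. That nitrogen carries the allyl group: a methylene group joins it to C8, and C5 is the methylene end of the double bond. The same nitrogen also bears the amide carbonyl group, which is attached to a piperidine ring, and the piperidine nitrogen in turn carries a pyridine ring with a trifluoromethyl group. On the arene ring, a hydroxyl group stands on the other side of the nitrogen-bearing carbon, and a methyl group stands further round.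

In the product, C6 is bonded to C8, and the radical centre is C5. The new bond C8-C6 forms. C5-C8 becomes single. In kind, the step is a closure of a five-membered ring by an aryl radical on an allyl group.

How long are these two bonds at the saddle point? The calculation yields C8-C6 at 2.34 Å in the transition state and a C5-C8 distance of 1.34 Å at the saddle. The drawn double bond has C5-C8 measuring 1.32 Å at the path's reactant end. As single bonds, the two show C8-C6 measuring 1.52 Å at the product end and a C5-C8 distance of 1.48 Å at the product end.

How high does the barrier lie, and what is the energy balance of the step? OrbMol v2 (a neural network potential) produced the energies and geometries. Numbers mean gas-phase electronic energy, counted from the minimum on the reactant side. The ring closure has a 1.8 kcal/mol barrier. The step as a whole comes out with a -36.8 kcal/mol reaction energy from the first minimum to the last. The path began from one starting conformer. The potential aims to copy ωB97M-V in def2-TZVPD.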